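The question asks which bonds of the lactone `C[C@:4]1(C2OCCO2)[CH2:5][O:2][C:9]1=O` change when its ring comes apart, and how high the barrier of that step is. C4 is a ring carbon with no hydrogen: it carries a methyl group and a dioxolane ring, joined through the acetal carbon between that ring's two oxygens. In the lactone ring, C4 is bonded to the methylene carbon C5 and to the carbonyl carbon C9. C5 is bonded to the ring oxygen O2, and O2 is the ester oxygen, bonded to C9. The lactone ring has four members, C4, C5, O2 and C9, and the dioxolane ring has five, three carbons and two oxygens. C4 is also the stereocentre of the molecule as drawn.

The reaction as drawn is `C[C@:4]1(C2OCCO2)[CH2:5][O:2][C:9]1=O>>C[C:4](C1OCCO1)=[C:9]=O.[CH2:5]=[O:2]`. Reading the two sides against each other, two ring bonds break, C4-C5 and O2-C9. The ring atoms thereby part into two pairs: C4 stays bonded to C9, and C5 stays bonded to O2. C4-C9 rises to a double bond, and C9 keeps its carbonyl oxygen: that fragment is the ketene `C[C:4](=[C:9]=O)C1OCCO1`, with two double bonds on C9. C5-O2 rises to a double bond, and that fragment is formaldehyde `C=O`. The methyl group and the dioxolane ring stay on C4 and appear on the ketene unchanged. No bond of the dioxolane ring changes, and no hydrogen moves from one atom to another. Each of the four bonds of the lactone ring changes in this one step, and one molecule becomes two. The stereocentre at C4 is gone in the ketene, where C4 carries a double bond. The height of the saddle point between these two sides is the next thing to settle.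

Each number in a solvent rests on single points at the gas-phase geometries, in electronic energy at B3LYP-D3(BJ)/def2-SVP, and is set against the gas phase; the barrier is counted from the minimum at the reactant end of the path; up to 0.5 kcal/mol counts as about the same. For the cleavage of C4-C5 and O2-C9 the calculation finds a barrier of 57.1 kcal/mol in the gas phase. For acetonitrile, the conductor-like model raises the barrier by 2.2 kcal/mol; SMD raises it by 2.9 kcal/mol. For toluene, the conductor-like model raises the barrier by 1.2 kcal/mol; SMD raises it by 1.7 kcal/mol. In the conductor-like model the barrier comes out 1.0 kcal/mol higher in acetonitrile than in toluene. By charge is meant the IAO charge. The labelled atoms are C4, C5, O2 and C9, the atoms of the lactone ring as drawn: C4-C5 and O2-C9 break, and C4-C9 and C5-O2 rise to double bonds. At the transition state the labelled atoms bear 0.20 e more charge, signs aside, than at the reactant end of the path. Take 100 steps computed alike whose labelled atoms bear over 0.10 e more charge, signs aside, at the transition state: acetonitrile in the conductor-like model lowers the barrier in 71 of them, leaves it about the same in 20 and raises it in 9; this step is among the 9 with the higher barrier; in SMD acetonitrile raises this step's barrier.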